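Let us start with what the board shows. In `C[N+:3](=[CH2:1])[N-:2]C(=O)C(F)(F)F` the methylene carbon C1 is double-bonded to N3. N3 bears a methyl group and a formal plus charge, and its neighbour N2 bears a formal minus charge and the trifluoroacetyl group. In `c1cncc([C:9]#[CH:6])c1` the alkyne carbon C9 carries the pyridyl ring, and C6 carries a hydrogen.

The two ends of the first molecule, C1 and N2, must each find an alkyne carbon, and there are two ways to pair them. One pairing is `C[N+:3](=[CH2:1])[N-:2]C(=O)C(F)(F)F.c1cncc([C:9]#[CH:6])c1>>C[N:3]1[CH2:1][C:9](c2cccnc2)=[CH:6][N:2]1C(=O)C(F)(F)F`. Here C1-C9 forms and N2-C6 forms, and the pyridyl-bearing carbon ends up bonded to C1 in `CN1CC(c2cccnc2)=CN1C(=O)C(F)(F)F`; we call this the substituted carbon at carbon path. The other pairing is `C[N+:3](=[CH2:1])[N-:2]C(=O)C(F)(F)F.c1cncc([C:9]#[CH:6])c1>>C[N:3]1[CH2:1][CH:6]=[C:9](c2cccnc2)[N:2]1C(=O)C(F)(F)F`. Here C1-C6 forms and N2-C9 forms, and the pyridyl-bearing carbon ends up bonded to N2 in `C[N:3]1[CH2:1][CH:6]=[C:9](c2cccnc2)[N:2]1C(=O)C(F)(F)F`; this is the substituted carbon at nitrogen path. On both paths C1-N3 drops to a single bond and C6-C9 drops from a triple to a double bond. In both products the ring holds C1, N3, N2, C6 and C9, and the two differ in the pairing alone.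

We have a blind forecast to work from. The forecaster reasoned that the trifluoroacetyl group would draw electron density from N2 and, mistakenly, that this would leave it the less nucleophilic end; in an azomethine imine the terminal nitrogen, here N2, is the nucleophilic end. It reasoned that C1 would reach out first and that C6 would be the more electrophilic alkyne carbon. The forecaster expected that C9 would hold developing character through the pyridyl ring until N2 closed onto it. The forecaster thought that the other pairing would leave developing charge on C6 with nothing to stabilize it. It judged that the pyridyl ring would sit better beside the flat acyl nitrogen than beside the methylene carbon. The forecaster expected that the substituted carbon at nitrogen path would have the lower barrier.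

Unless something else is named, an energy here is an electronic energy at ωB97M-V/def2-TZVP on geometries from B3LYP-D3(BJ)/def2-SVP in the gas phase and a barrier is counted from the separated molecules. The blind forecast that the substituted carbon at nitrogen path would have the lower barrier does not hold: the barrier in electronic energy above the separated molecules at ωB97M-V/def2-TZVP//B3LYP-D3(BJ)/def2-SVP in the gas phase on the substituted carbon at carbon path, 11.5 kcal/mol, and that on the substituted carbon at nitrogen path, 10.6 kcal/mol, are about the same.

Setting the two barriers side by side, the barrier in electronic energy above the separated molecules at ωB97M-V/def2-TZVP//B3LYP-D3(BJ)/def2-SVP in the gas phase of the substituted carbon at nitrogen path and that of the substituted carbon at carbon path lie 0.9 kcal/mol apart, which counts as about the same. We write on the board that the substituted carbon at nitrogen path and the substituted carbon at carbon path lie too close to name a winner.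

We turn to the transition states themselves. Bond orders are Wiberg bond orders in the IAO basis, at B3LYP-D3(BJ)/def2-SVP. How far has each new bond come on the substituted carbon at carbon path? C1-C9 has made 33% of its change in bond order at the transition state of the substituted carbon at carbon path, and N2-C6 has made 24% of its change in bond order.

The same question goes to the other pairing. C1-C6 has made 43% of its change in bond order at the transition state of the substituted carbon at nitrogen path, and N2-C9 has made 9% of its change in bond order. Reading these two bonds against each other, at the transition state of the substituted carbon at nitrogen path, N2-C9 is less advanced than C1-C6.

Now we set the two paths next to each other, one question at a time. How much bond change has each path made overall? The mean share of their change in bond order that the two forming bonds have made at the transition state of the substituted carbon at carbon path, 29%, and that at the transition state of the substituted carbon at nitrogen path, 26%, are about the same. How evenly do the two new bonds share the work? The synchronicity at the transition state of the substituted carbon at nitrogen path, 0.35, is smaller than that at the transition state of the substituted carbon at carbon path, 0.84. And where does each saddle point sit along its path? The transition state is early in both paths.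

What about the products at the far end of each path? The reaction energy in electronic energy between the separate, relaxed molecules of the two sides at ωB97M-V/def2-TZVP//B3LYP-D3(BJ)/def2-SVP in the gas phase on the substituted carbon at carbon path, -58.4 kcal/mol, and that on the substituted carbon at nitrogen path, -58.5 kcal/mol, are about the same.

One last line for the board returns to the barriers. The barrier in electronic energy above the separated molecules at B3LYP-D3(BJ)/def2-SVP in the gas phase on the substituted carbon at carbon path, 7.4 kcal/mol, is higher than that on the substituted carbon at nitrogen path, 2.2 kcal/mol.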